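Look at the two structures with me. The forecaster thought at once of a ring contraction. You start from `N[C:7]1=[CH:8][C:6](=[O:2])[CH2:3]N1`, a ring of five atoms with a carbonyl group at C6, a methylene group at C3 and an amino group on C7. You end at `N[C:7]1([CH:8]=[C:6]=[O:2])N[CH2:3]1`, a ring of three atoms with a side chain in which C8, C6 and O2 stand in a row of double bonds.

What has to happen on the way? Two things can be read straight off the drawings. C3-C6 breaks. C3-C7 forms. The methylene carbon lets go of the carbonyl carbon and attaches itself to the carbon that carries the amino group. The reacting atoms C3, C6, C8 and C7 make up a ring of four atoms at the transition state.

How did the reasoning go from there? The forecaster reasoned that the reactant holds a conjugated chain running from two nitrogen lone pairs through the carbon-carbon double bond into the carbonyl group. It reasoned that the product gives up this conjugation, trades the larger ring for a very small one and creates a costly cumulated side chain. The forecaster concluded that the product should lie high above the reactant. From that it inferred that the transition state should look like the product. The new bond was expected to be fairly well developed by then, and the old bond was expected to be substantially stretched. The forecaster pictured C3 bridging the three-carbon unit, and it guessed that the forming bond would be somewhat the shorter of the two. The nitrogen lone pairs might help a little as C3 slides over, but the forecaster thought that this could not pay for what is given up. For the barrier it expected a very high value, since it pictured a one-step alkyl shift with no cheap charge-separated route open in a medium without solvent.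

Now to what the calculation gives, geometry before energy. At the saddle point the calculation finds lengths of 1.90 Å for C3-C7 and 2.39 Å for C3-C6 at the transition state. For reference, the old bond starts from a C3-C6 distance of 1.55 Å at the reactant end of the path, and the new one ends at a C3-C7 distance of 1.50 Å at the product end of the path.

How far has each bond changed? A word on terms: by bond order is meant the Wiberg bond order in the IAO basis, by charge the IAO charge, at B3LYP-D3(BJ)/def2-SVP. By that measure C3-C6 has covered 77% of the way to its product bond order at the transition state, while C3-C7 has covered 47% of the way to its product bond order. The calculation also gives a synchronicity of 0.76 at the transition state, and the path has a single stage.

How high is the climb? The convention comes before the number: energies are given in electronic energy at ωB97M-V/def2-TZVP//B3LYP-D3(BJ)/def2-SVP in the gas phase, unless something else is named, and a barrier is counted from the minimum at the reactant end of the path. The calculation gives a barrier of 79.5 kcal/mol in electronic energy above the minimum at the reactant end of the path at ωB97M-V/def2-TZVP//B3LYP-D3(BJ)/def2-SVP in the gas phase. For the step as a whole it gives a reaction energy of 48.7 kcal/mol in electronic energy between the minima at the two ends of the path at ωB97M-V/def2-TZVP//B3LYP-D3(BJ)/def2-SVP in the gas phase.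

You can now go through the guesses one by one. On the position of the saddle point: the blind forecast that the transition state would be late holds: the transition state is late. On the new bond: the blind forecast of 1.90 Å for C3-C7 at the transition state came out exactly right, which counts as a hit. On the old bond: the forecast of 2.20 Å for C3-C6 came out 0.19 Å too short. On the energy: the blind forecast of 52.0 kcal/mol for the barrier in electronic energy above the minimum at the reactant end of the path at ωB97M-V/def2-TZVP//B3LYP-D3(BJ)/def2-SVP in the gas phase came out 27.5 kcal/mol too low.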